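What is the difference between the exo and the endo path when this spiro diene meets this aldehyde?

Let us start with what the two paths share. They begin from the same two molecules, the diene `C1CC12[CH:3]=[CH:6][CH:9]=[CH:7]2` and the aldehyde `Fc1cccc([CH:2]=[O:5])c1`. Take the diene first. Its five-membered ring holds C3, C6, C9, C7 and one spiro carbon, and that spiro carbon is also part of a three-membered ring. C3 and C7 are the two ring carbons bonded to the spiro carbon. C3 is double-bonded to C6, C7 is double-bonded to C9, and a single bond, C6-C9, joins the two double bonds. Now the aldehyde. C2 is the carbonyl carbon, O5 is its oxygen, and C2 stands on a benzene ring that carries a fluorine meta to it.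

Next, write out the change. On the exo path it is drawn like this: `C1CC12[CH:3]=[CH:6][CH:9]=[CH:7]2.Fc1cccc([CH:2]=[O:5])c1>>Fc1cccc([C@H:2]2[C@H:3]3C4(CC4)[C@H:7]([CH:9]=[CH:6]3)[O:5]2)c1`. The endo path carries the same labels and the same list of bonds. Go through that list atom by atom. C3-C2 forms, and C7-O5 forms. Those are the two new bonds, one carbon-carbon and one carbon-oxygen. C2-O5 drops to a single bond. C3-C6 drops to a single bond, and C9-C7 drops to a single bond. C6-C9 rises to a double bond. Look at what that builds: C2, C3, C6, C9, C7 and O5 now make a six-membered ring, with the spiro carbon as a bridge between C3 and C7 and its three-membered ring still in place. The aryl group stays on C2. At the transition state the reacting atoms form a ring of six atoms on both paths.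

So where is the fork, if the bonds are the same? It lies in the names, exo and endo, and in the products that go with them: `Fc1cccc([C@@H:2]2[O:5][C@H:7]3[CH:9]=[CH:6][C@@H:3]2C32CC2)c1` on the exo path and `Fc1cccc([C@@H:2]2[O:5][C@@H:7]3[CH:9]=[CH:6][C@H:3]2C32CC2)c1` on the endo path. Compare those two strings mark by mark. The atoms are joined in the same way, and the stereo marks differ at the two bridgehead carbons, C3 and C7.

That leaves three questions open. Which path has the lower barrier, and by how much? Do the two transition states differ in how far the new bonds have come? And do the two products differ in energy?

Now for the heights. Unless the sentence names something else, read every energy as electronic energy at ωB97M-V/def2-TZVP on geometries from B3LYP-D3(BJ)/def2-SVP in the gas phase and every barrier as measured from the separated molecules. Taking the two saddle points in turn, going from the exo path to the endo path lowers the barrier in electronic energy above the separated molecules at ωB97M-V/def2-TZVP//B3LYP-D3(BJ)/def2-SVP in the gas phase by 2.1 kcal/mol, from 23.3 kcal/mol to 21.2 kcal/mol. On the choice between them, the endo path is favoured over the exo path, of the paths computed.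

Now look inside the two transition states. The bonds to watch are the two new ones, C3-C2 and C7-O5: how long is each, and how far has each come? The bond orders are of Wiberg's kind, in the IAO basis, at B3LYP-D3(BJ)/def2-SVP. Put side by side, the two paths are about the same in the C3-C2 distance, the C7-O5 distance, the share of its change in bond order that C3-C2 has made and the share of its change in bond order that C7-O5 has made, all at the transition state. As for the place of the saddle point on its path, the transition state is central in both paths.

Turn now to the two products you compared a moment ago. For them, the reaction energy in electronic energy between the separate, relaxed molecules of the two sides at ωB97M-V/def2-TZVP//B3LYP-D3(BJ)/def2-SVP in the gas phase on the exo path, -6.3 kcal/mol, and that on the endo path, -6.4 kcal/mol, are about the same. For a second look at the two saddle points, the barrier in electronic energy above the separated molecules at B3LYP-D3(BJ)/def2-SVP in the gas phase on the endo path, 18.9 kcal/mol, is lower than that on the exo path, 20.6 kcal/mol.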